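`N(c1ncnn2cc(C(=O)NCCCN3CCCC3)c(c21)C(C)C)[c:2]1[cH:1][cH:3]c(C)c(O)c1.[CH3:4]`

What barrier does a methyl radical meet at C1 of this ring, and how long is the forming bond at the transition state?

Good question, and it helps to begin with what the forecaster could see. It could see the structures, the bonds that change, the level, the medium and the question asked; it could see no number of the calculation. The reaction as drawn is `N(c1ncnn2cc(C(=O)NCCCN3CCCC3)c(c21)C(C)C)[c:2]1[cH:1][cH:3]c(C)c(O)c1.[CH3:4]>>C(CN1CCCC1)CNC(c1c(c2c(ncnn2c1)N[C:2]1=CC(O)=C([CH:3][C@@H:1]1[CH3:4])C)C(C)C)=O`.

The step is an addition of a small carbon radical to a carbon of a six-membered aromatic ring.

Read the drawing atom by atom. C4 is the carbon of the methyl radical. C1 is a ring carbon that bears a hydrogen, and its ring neighbours are C2 and C3. C2 bears the nitrogen of the amino link to the fused heteroaryl group. The ring also carries a hydroxy group and a methyl group. The one bond that forms is C1-C4. In the product C1 holds the new methyl group and a hydrogen, and C3-C1 and C1-C2 are drawn as single bonds.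

The forecaster reasoned that the new carbon-carbon bond would more than repay what the ring gives up. It therefore expected an early transition state with C1-C4 long. The forecaster thought the nitrogen on C2 and the hydroxy group para to C1 should both stabilise the developing radical. It reasoned that polar effects should be small, and that the main gain would come from spreading the spin. It assumed that the amino-linked group next to C1 might add a small penalty. It reasoned that this penalty would partly offset the gain from the two donors. The forecaster expected a barrier slightly under that of the parent addition to plain benzene.

Turning to the calculation, the zero is the separated molecules, with gas-phase electronic energy.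

OrbMol v2 (a neural network potential) yielded both geometries and energies.

For addition at C1 the calculation arrives at a barrier of 7.9 kcal/mol. The blind forecast of 7.2 kcal/mol for the barrier lies 0.7 kcal/mol under the calculated value. One initial conformer underlies the barrier.

The balance of the step comes to a reaction energy of -17.2 kcal/mol, between the separate, relaxed molecules of the two sides.

Now the ring bonds around C1. The two ring bonds at C1 appear as C3-C1 at 1.38 Å at the reactant end of the path and C1-C2 at 1.40 Å at the path's reactant end. Beside them stand C3-C1 at 1.41 Å in the transition state and C1-C2 at 1.42 Å at the transition state. Then come C3-C1 at 1.50 Å in the path's last minimum and C1-C2 at 1.51 Å at the product end.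

The new bond appears as C1-C4 at 1.55 Å at the end of the path and as C1-C4 at 2.18 Å at the saddle. The guess of 2.30 Å for C1-C4 is 0.12 Å longer than the calculated value. The potential imitates ωB97M-V in def2-TZVPD. To agree with DFT on like steps, the energy of the separated reactants was raised by four tenths of a kcal/mol.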